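What happens to the barrier of `CCc1cc[n:6][c:9]([N:4]=[N+:5]=[N-:7])c1>>CCc1cc[n:6]2[c:9](c1)[n:4][n:5][n:7]2` when I change the level of theory?

Let us start with the bonds. One new bond has to be made: N6-N7 forms, joining the ring nitrogen N6 to the end nitrogen N7 of the azide chain. As the two sides are drawn, no bond has to break outright. C9-N4, a single bond on the left, gains double-bond character in the new ring. N5-N7, a double bond in the azide chain as drawn, becomes a ring bond. The product carries a five-membered ring of four nitrogens and one carbon, fused to the six-membered ring that holds the ethyl group.

As drawn, from left to right, this step is an azide-tetrazole ring closure.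

The saddle point and the minima on both sides were optimised at B3LYP-D3(BJ)/def2-SVP in gas phase. Every other level here is a single point on those geometries. So your question becomes this: how far does the barrier of this one saddle point differ from level to level, and in which direction? One convention comes before the numbers: energies are given in electronic energy at B3LYP-D3(BJ)/def2-SVP in the gas phase, unless something else is named, and a barrier is counted from the reactant at its lowest located minimum.

Three of the other levels share the functional at the front of the name of the geometry's own level, and we take those first. For the opening case, in electronic energy in the gas phase, the change from B3LYP-D3(BJ)/def2-SVP to B3LYP/6-31G(d)//B3LYP-D3(BJ)/def2-SVP lowers the barrier, counted from the reactant at its lowest located minimum, by 2.1 kcal/mol (this shift includes the effect of dropping the dispersion correction). Next in line, in electronic energy in the gas phase, the change from B3LYP-D3(BJ)/def2-SVP to B3LYP/def2-SVP//B3LYP-D3(BJ)/def2-SVP moves the barrier, counted from the reactant at its lowest located minimum, by 0.7 kcal/mol, which counts as about the same. Third, in electronic energy in the gas phase, the change from B3LYP-D3(BJ)/def2-SVP to B3LYP-D3(BJ)/def2-TZVP//B3LYP-D3(BJ)/def2-SVP moves the barrier, counted from the reactant at its lowest located minimum, by 0.1 kcal/mol, which counts as about the same.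

Now come the two levels with other functionals. With the first of them, in electronic energy in the gas phase, the change from B3LYP-D3(BJ)/def2-SVP to PBE0-D3(BJ)/def2-SVP//B3LYP-D3(BJ)/def2-SVP moves the barrier, counted from the reactant at its lowest located minimum, by 0.2 kcal/mol, which counts as about the same. With the second, in electronic energy in the gas phase, the change from B3LYP-D3(BJ)/def2-SVP to ωB97X-D/def2-SVP//B3LYP-D3(BJ)/def2-SVP raises the barrier, counted from the reactant at its lowest located minimum, by 1.3 kcal/mol.

With the shifts in hand, we can turn to the barriers themselves, in the same order of levels. Written out, the barrier in electronic energy above the reactant at its lowest located minimum in the gas phase, always with the saddle point and the minima on both sides as optimised at B3LYP-D3(BJ)/def2-SVP, comes to 20.4 kcal/mol at B3LYP-D3(BJ)/def2-SVP, 18.3 kcal/mol at B3LYP/6-31G(d), 21.0 kcal/mol at B3LYP/def2-SVP, 20.2 kcal/mol at B3LYP-D3(BJ)/def2-TZVP, 20.6 kcal/mol at PBE0-D3(BJ)/def2-SVP and 21.7 kcal/mol at ωB97X-D/def2-SVP.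

That leaves the two sides of the arrow. Which side lies lower, and is the answer the same at each level? The geometry's own level has a reaction energy in electronic energy between the separate, relaxed molecules of the two sides at B3LYP-D3(BJ)/def2-SVP in the gas phase that comes to 1.1 kcal/mol. In the same order, the calculation continues with a reaction energy in electronic energy between the separate, relaxed molecules of the two sides at B3LYP/6-31G(d)//B3LYP-D3(BJ)/def2-SVP in the gas phase that comes to -1.5 kcal/mol and a reaction energy in electronic energy between the separate, relaxed molecules of the two sides at B3LYP/def2-SVP//B3LYP-D3(BJ)/def2-SVP in the gas phase that comes to 1.9 kcal/mol. Next stand a reaction energy in electronic energy between the separate, relaxed molecules of the two sides at B3LYP-D3(BJ)/def2-TZVP//B3LYP-D3(BJ)/def2-SVP in the gas phase that comes to 1.2 kcal/mol and a reaction energy in electronic energy between the separate, relaxed molecules of the two sides at PBE0-D3(BJ)/def2-SVP//B3LYP-D3(BJ)/def2-SVP in the gas phase that comes to -3.2 kcal/mol. The series closes with a reaction energy in electronic energy between the separate, relaxed molecules of the two sides at ωB97X-D/def2-SVP//B3LYP-D3(BJ)/def2-SVP in the gas phase that comes to -3.0 kcal/mol. Outside that comparison, ωB97M-V/def2-TZVP, which benchmarks usually find more accurate, gives this step a reaction energy of -4.6 kcal/mol on the same geometries. In electronic energy the step is therefore downhill, not uphill.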